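How high is the barrier to turning this amide? Here is the drawing: `[CH2:7]([C@H:6]1[N:3]([CH2:4]CC1)[C:1](=[O:8])[CH:9]1CCN(CC1)C(c1n(c2c(cccc2)c1)Cc1ccc(Cl)cc1)=O)[OH:5]`. The moving part is C1-N3, the bond from the carbonyl carbon to the nitrogen of the pyrrolidine ring. No bond forms or breaks: this is a rotation about the carbon-nitrogen bond of a tertiary amide. On the acyl side, C1 carries C9 of a piperidine ring, and C6 of the pyrrolidine ring carries the hydroxymethyl arm, which ends in O5 and H5. Both energies and geometries come from a neural network potential named OrbMol v2.

A blind forecast came first, made from a note on the starting form, the drawing and the kind of step, with no number in hand. The forecaster took C1-N3 as a bond with real double-bond character from donation by the nitrogen lone pair, and reasoned that turning it would break that conjugation, at the usual cost for a dialkyl amide in the gas phase, trimmed a little by the bulky C9 straining the planar form. Before the turn, C4 sat beside O8, which pushed the substituted C6 toward C9 and kept the hydroxyl away from the carbonyl oxygen, making this the poorer rotamer. After the turn, C6 sat beside O8, and the arm could fold until H5 reached O8, a strong acceptor with no competition in the gas phase, which put the end below the start. The forecaster then brought the barrier estimate down, given the poorer start and possible donation from the hydroxyl to the pyramidalised nitrogen at the transition state. With the nitrogen pyramidal and the conjugation gone, C1-N3 was expected to lengthen at the transition state.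

Barriers count from the starting minimum, as gas-phase electronic energy, where nothing else is named. The computation yields a 13.8 kcal/mol barrier in electronic energy. The path started from a single starting conformer. The profile also holds a free energy barrier of 13.6 kcal/mol at 298 K and one atmosphere (Grimme's treatment of low modes) and 17.5 kcal/mol in electronic energy for the reverse step. On the barrier in electronic energy the forecaster named 15.0 kcal/mol, which is 1.2 kcal/mol too high. The step ends 3.7 kcal/mol below its start in electronic energy, and in free energy at 298 K the end lies at -3.1 kcal/mol against the start. For the end minus the start in electronic energy the forecast was -4.0 kcal/mol, 0.3 kcal/mol too low.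

Now the geometry. The side of O8 is held by C4 before the turn and by C6 after the turn. The torsion angle O8-C1-N3-C4 reads 60° in the transition state, against about -15° before the turn and about 175° after the turn. The torsion angle O8-C1-N3-C6 is about -175° before the turn, -56° at the transition state and about 5° after the turn. At the transition state both groups on N3 lean toward O8, one on each face of the carbonyl plane. Only one of the two ways over the top was calculated.

On to the axis. C1-N3 goes from 1.36 Å before the turn to 1.44 Å at the saddle and to 1.35 Å after the turn. The guess for the axis at the transition state, 1.45 Å, ended up 0.01 Å too long. Before the turn the angle sum at N3 is 358°, at the saddle point about 325°, after the turn 360°. C1-O8 goes from 1.22 Å before the turn to 1.20 Å in the transition structure and to 1.23 Å after the turn, and C1-C9 goes from 1.52 Å before the turn to 1.51 Å at the saddle and to 1.52 Å after the turn.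

Last comes the arm. Before the turn H5···O8 is 3.8 Å, at the saddle point 4.3 Å, after the turn 1.8 Å. At the transition state the distance H5···N3 is 2.3 Å; it is 2.7 Å before the turn and 3.0 Å after the turn. The dihedral angle N3-C6-C7-O5 is about 60° before the turn, 55° at the saddle point and about 90° after the turn. A turn about C9-C1 comes with the motion, and the group joined through C6-C7 turns as well. OrbMol v2 was built to copy ωB97M-V/def2-TZVPD.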